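The bonds to be made and broken are named by the labels of `COC(=O)[CH-:5][S@+:7](C)[CH2:4][C:9](F)=[CH2:1]>>COC(=O)[C@H:5]([CH2:1][C:9](F)=[CH2:4])[S:7]C`: C1-C5 forms and C4-S7 breaks. The step drawn here, read from left to right, is a [2,3]-sigmatropic rearrangement of an allylic sulfonium or ammonium ylide. The reactant is an overall neutral molecule with two formal charges: S7 carries the positive charge and its neighbour C5 the negative one. S7 also bears a methyl group and is drawn with a defined configuration. C5 bears one hydrogen and a methyl ester group, bonded through the carbonyl carbon. C4 is a methylene carbon between S7 and C9. C9 carries a fluorine atom and is double-bonded to C1, the terminal methylene carbon. The product is a neutral thioether and methyl ester with no formal charges. S7 has two bonds there, one to C5 and one to its methyl group. C5 is a stereocentre, drawn with a defined configuration, and bears one hydrogen, the ester group, S7 and C1. C1 is a methylene carbon linking C5 to C9. C1-C9 drops to a single bond and C9-C4 rises to a double bond. C4 is the terminal methylene carbon of the product. Reaction energies are differences between the reactant and the product, each at its lowest located minimum; all energies are electronic energies in the gas phase; one set of geometries, optimised at B3LYP-D3(BJ)/def2-SVP, serves both levels. This step's reaction energy is -38.6 kcal/mol at B3LYP-D3(BJ)/def2-SVP and -32.1 kcal/mol at B3LYP-D3(BJ)/def2-TZVP: the reaction energy shifts by +6.5 kcal/mol. In this class, with 43 steps counted, the median shift is +5.6 kcal/mol and eight of ten fall between +1.6 kcal/mol and +6.2 kcal/mol; among those counted, this step lies over that span. As to a further step of the class, add 5.6 kcal/mol to its reaction energy at B3LYP-D3(BJ)/def2-SVP to estimate the one at B3LYP-D3(BJ)/def2-TZVP, with a margin of 4.0 kcal/mol (how far that span reaches from its median); the margin tells how well the one level can stand in for the other in this class, not how accurate either is. On this step: -38.6 kcal/mol plus 5.6 kcal/mol gives -33.0 kcal/mol; the value computed at B3LYP-D3(BJ)/def2-TZVP is -32.1 kcal/mol, a gap of 0.9 kcal/mol, inside the margin; a step beyond the span's end nearer the median can still lie inside the margin, which is the span's longer side.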